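The bonds to be made and broken are read from the reaction as drawn, `C[C:5]#[N+:9][N-:1]/[C:4](C)=[N:8]/c1cccc(C#N)c1>>C[c:5]1[n:9][n:1][c:4](C)[n:8]1-c1cccc(C#N)c1`. The step drawn here, read from left to right, is a ring closure of an N-imidoyl nitrile imine to a 4H-1,2,4-triazole. C5-N8 is the new bond, and no bond is lost outright. The reactant, an isomer of the product, is an open chain of five atoms in the sequence C5, N9, N1, C4, N8. Its nitrile imine unit spans C5, N9 and N1: C5 carries a methyl group and is joined to N9 by a triple bond, N9 bears the formal positive charge, and N1, single-bonded to N9, bears the formal negative charge. Its imidoyl unit spans C4 and N8: C4 carries a further methyl group, is single-bonded to N1 and is double-bonded to N8. N8 carries a phenyl ring with a cyano group in the meta position. In the product, the new bond joins the two ends of the chain and closes a five-membered ring of two carbons and three nitrogens. Drawn with localised bonds, this ring has C5-N9 as a double bond. N1-C4 rises to a double bond, and C4-N8 drops to a single bond. Both formal charges are absent from the product. N8 has three single bonds there, to C4, to C5 and to the phenyl ring, and C5 has gained N8 as its third neighbour. Nothing was optimised in a solvent model: the gas-phase geometries are kept, and the energy in such a model is computed on them as they are; the barriers told here are electronic energies, all at B3LYP-D3(BJ)/def2-SVP; the zero of every barrier is the reactant at its lowest located minimum. This step has a barrier of 5.5 kcal/mol in the gas phase and one of 6.3 kcal/mol in a conductor-like polarizable continuum model of acetonitrile, and the shift is +0.8 kcal/mol. In the class as counted, 44 steps, this change of medium moves the barrier by +0.9 kcal/mol in the median; +0.3 kcal/mol to +1.4 kcal/mol covers eight of ten steps; this step is one of the counted; it lies within that span. Where a further step of this class comes in, the barrier in the gas phase plus 0.9 kcal/mol serves as the estimate of the one in the conductor-like model of acetonitrile, in most cases within 0.6 kcal/mol (so far does the span reach from its median); such a margin leaves the continuum model's own error aside; more than half of the median shift is margin here (0.6 kcal/mol of 0.9 kcal/mol): the direction carries to a further step, the size much less so. Carried out on this step, the rule gives 5.5 kcal/mol plus 0.9 kcal/mol, that is 6.4 kcal/mol; the barrier computed in the conductor-like model of acetonitrile is 6.3 kcal/mol; the two lie 0.1 kcal/mol apart, inside the margin; without the 0.9 kcal/mol of the rule the gap is 0.8 kcal/mol.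

How often such an estimate holds was counted on some computed cases of the class; for further cases it may hold less often.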